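Groups first, reading from `O=[C:9]=[C:2](F)F.COC(OC)[C:7]#[CH:8]>>COC(OC)[C:7]1=[CH:8][C:9](=O)[C:2]1(F)F`. C2 carries two fluorines and is double-bonded to C9. C9 in turn holds the oxygen. On the other partner, C7 bears a carbon with two methoxy groups and one hydrogen, while C8 is the terminal carbon with its hydrogen. Two bonds form, C2-C7 and C9-C8. C2-C9 drops to a single bond, and the triple bond C8-C7 is drawn double in the product. That gives a ring of four carbons, with the oxygen still on C9 and both fluorines still on C2.

As drawn, from left to right, this step is a [2+2] cycloaddition of a ketene with an alkyne to a cyclobutenone.

The saddle point and the minima on both sides were optimised at B3LYP-D3(BJ)/def2-SVP, and every other level here is a single point on those geometries. How high is the barrier at each level? What does the reaction energy come to at each? And how far does each barrier lie from the value at the level of the geometries?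

Convention for these notes: what follows is electronic energy at B3LYP-D3(BJ)/def2-SVP in the gas phase, with each barrier counted from the separated molecules, wherever nothing else is named. The starting value is a barrier that comes to 2.0 kcal/mol in electronic energy above the separated molecules at B3LYP-D3(BJ)/def2-SVP in the gas phase.

The first single point gives a barrier that comes to 6.1 kcal/mol in electronic energy above the separated molecules at B3LYP/6-31G(d)//B3LYP-D3(BJ)/def2-SVP in the gas phase. The same basis set with the dispersion term added gives a barrier that comes to 0.3 kcal/mol in electronic energy above the separated molecules at B3LYP-D3(BJ)/6-31G(d)//B3LYP-D3(BJ)/def2-SVP in the gas phase. Taken from the complex of the two partners, the step has a barrier that comes to 7.1 kcal/mol in electronic energy above the complex of the two partners at B3LYP-D3(BJ)/6-31G(d)//B3LYP-D3(BJ)/def2-SVP in the gas phase. One caution: in a basis of this size each partner borrows the other's basis functions once the two are close, which lowers the complex and the transition state by a few kcal/mol against the separated molecules (basis-set superposition).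

Three levels remain, each with a different name from those so far. The first of them has a barrier that comes to 5.8 kcal/mol in electronic energy above the separated molecules at M06-2X/6-311+G(d,p)//B3LYP-D3(BJ)/def2-SVP in the gas phase. Then comes a barrier that comes to 2.6 kcal/mol in electronic energy above the separated molecules at PBE0-D3(BJ)/def2-TZVP//B3LYP-D3(BJ)/def2-SVP in the gas phase. The last one brings a barrier that comes to 8.5 kcal/mol in electronic energy above the separated molecules at ωB97X-D/def2-TZVP//B3LYP-D3(BJ)/def2-SVP in the gas phase.

Now the product side, with the levels in the same order. The step starts from a reaction energy that comes to -75.1 kcal/mol in electronic energy between the separate, relaxed molecules of the two sides at B3LYP-D3(BJ)/def2-SVP in the gas phase. The first single point has a reaction energy that comes to -72.3 kcal/mol in electronic energy between the separate, relaxed molecules of the two sides at B3LYP/6-31G(d)//B3LYP-D3(BJ)/def2-SVP in the gas phase, and the second has a reaction energy that comes to -77.4 kcal/mol in electronic energy between the separate, relaxed molecules of the two sides at B3LYP-D3(BJ)/6-31G(d)//B3LYP-D3(BJ)/def2-SVP in the gas phase. Next stands a reaction energy that comes to -72.5 kcal/mol in electronic energy between the separate, relaxed molecules of the two sides at M06-2X/6-311+G(d,p)//B3LYP-D3(BJ)/def2-SVP in the gas phase. After it comes a reaction energy that comes to -78.4 kcal/mol in electronic energy between the separate, relaxed molecules of the two sides at PBE0-D3(BJ)/def2-TZVP//B3LYP-D3(BJ)/def2-SVP in the gas phase. The series closes with a reaction energy that comes to -73.9 kcal/mol in electronic energy between the separate, relaxed molecules of the two sides at ωB97X-D/def2-TZVP//B3LYP-D3(BJ)/def2-SVP in the gas phase.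

Back to the barrier, for the last question: each single point set against the level of the geometries, once more in the same order.

To begin with, from B3LYP-D3(BJ)/def2-SVP to B3LYP/6-31G(d)//B3LYP-D3(BJ)/def2-SVP the barrier, counted from the separated molecules, rises by 4.1 kcal/mol; both barriers are in electronic energy in the gas phase. Next, from B3LYP-D3(BJ)/def2-SVP to B3LYP-D3(BJ)/6-31G(d)//B3LYP-D3(BJ)/def2-SVP the barrier, counted from the separated molecules, falls by 1.7 kcal/mol; both barriers are in electronic energy in the gas phase. Then, from B3LYP-D3(BJ)/def2-SVP to M06-2X/6-311+G(d,p)//B3LYP-D3(BJ)/def2-SVP the barrier, counted from the separated molecules, rises by 3.8 kcal/mol; both barriers are in electronic energy in the gas phase. For the level after that, from B3LYP-D3(BJ)/def2-SVP to PBE0-D3(BJ)/def2-TZVP//B3LYP-D3(BJ)/def2-SVP the barrier, counted from the separated molecules, moves by 0.6 kcal/mol: the two values count as about the same; both barriers are in electronic energy in the gas phase. Finally, from B3LYP-D3(BJ)/def2-SVP to ωB97X-D/def2-TZVP//B3LYP-D3(BJ)/def2-SVP the barrier, counted from the separated molecules, rises by 6.5 kcal/mol; both barriers are in electronic energy in the gas phase.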